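Look first at what sits on the reacting atoms in `O=C[C:1]([CH:7]=[CH2:3])=[CH2:5].CC/[CH:4]=[N:9]/C>>CC[C@@H:4]1[CH2:3][CH:7]=[C:1](C=O)[CH2:5][N:9]1C`: a formyl group stands on C1, an ethyl group on C4 and a methyl group on N9. Which bonds must change? C3-C4 and C5-N9 are the two new bonds, and they close a ring of six atoms. C4-N9 drops to a single bond, as do C3-C7 and C1-C5, and C7-C1 rises to a double bond. As drawn, from left to right, this step is a hetero-Diels-Alder reaction of a diene with a heterodienophile.

What might the structures alone tell you about the climb? The forecaster reasoned that the formyl group would lower the electron density of the diene. It argued that the imine would be neither strongly electron-rich nor electron-poor. The forecaster concluded that neither partner would be activated toward the other. It expected the ethyl and methyl groups to add further cost, so the barrier should stand above that of an activated all-carbon cycloaddition. And the overall energy? The forecaster pictured two pi bonds traded for two sigma bonds and a new ring. It expected the carbon-nitrogen pi bond to make the step give up less energy than an all-carbon case, while the step should still run clearly downhill.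

One convention comes first: unless the sentence names something else, read every energy as electronic energy at ωB97M-V/def2-TZVP on geometries from B3LYP-D3(BJ)/def2-SVP in the gas phase and every barrier as measured from the separated molecules. How high is the saddle point, then? The calculation gives a barrier of 14.4 kcal/mol at ωB97M-V/def2-TZVP//B3LYP-D3(BJ)/def2-SVP in the gas phase, in electronic energy, above the separated molecules. The blind forecast of 27.0 kcal/mol for the barrier in electronic energy above the separated molecules at ωB97M-V/def2-TZVP//B3LYP-D3(BJ)/def2-SVP in the gas phase was 12.6 kcal/mol too high.

Now walk through the kinds of energy. Zero-point energy brings a barrier of 16.4 kcal/mol at ωB97M-V/def2-TZVP//B3LYP-D3(BJ)/def2-SVP in the gas phase, in electronic energy with zero-point energy, above the separated molecules. Enthalpy comes next, with a barrier of 15.8 kcal/mol at ωB97M-V/def2-TZVP//B3LYP-D3(BJ)/def2-SVP in the gas phase, in enthalpy, above the separated molecules. The free energy of activation is the free-energy difference between the transition state and the starting molecules, the quantity that enters the rate expression of transition-state theory. In its harmonic form you meet a barrier of 29.1 kcal/mol at ωB97M-V/def2-TZVP//B3LYP-D3(BJ)/def2-SVP in the gas phase, in free energy (harmonic, 1 atm), above the separated molecules. What about the low modes? Their treatment after Grimme gives a barrier of 29.8 kcal/mol at ωB97M-V/def2-TZVP//B3LYP-D3(BJ)/def2-SVP in the gas phase, in free energy (low modes after Grimme, 1 atm), above the separated molecules. Change the standard state and you reach a barrier of 27.9 kcal/mol at ωB97M-V/def2-TZVP//B3LYP-D3(BJ)/def2-SVP in the gas phase, in free energy (low modes after Grimme, 1 M), above the separated molecules. Its harmonic partner is a barrier of 27.2 kcal/mol at ωB97M-V/def2-TZVP//B3LYP-D3(BJ)/def2-SVP in the gas phase, in free energy (harmonic, 1 M), above the separated molecules.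

From where do you count? So far every figure has started from the separated molecules. The two partners also form a complex at the reactant end of the path. Starting there, you find a barrier of 17.4 kcal/mol at ωB97M-V/def2-TZVP//B3LYP-D3(BJ)/def2-SVP in the gas phase, in electronic energy, above the complex of the two partners. The same minimum also serves as the zero for a barrier of 20.6 kcal/mol at ωB97M-V/def2-TZVP//B3LYP-D3(BJ)/def2-SVP in the gas phase, in free energy (low modes after Grimme, 1 M), above the complex of the two partners. How far apart do the two zeros lie? Counted from the complex of the two partners the barrier in electronic energy at B3LYP-D3(BJ)/def2-SVP in the gas phase is 3.6 kcal/mol higher than counted from the separated molecules. The depth of the complex is no sharp number here: in a double-zeta basis close partners borrow each other's basis functions, and that lowers both the complex and the transition state by a few kcal/mol against the separated molecules.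

Where does the step lead? The calculation finds a -36.6 kcal/mol reaction energy at ωB97M-V/def2-TZVP//B3LYP-D3(BJ)/def2-SVP in the gas phase, in electronic energy, between the separate, relaxed molecules of the two sides. The blind forecast of -35.0 kcal/mol for the reaction energy in electronic energy between the separate, relaxed molecules of the two sides at ωB97M-V/def2-TZVP//B3LYP-D3(BJ)/def2-SVP in the gas phase was 1.6 kcal/mol too high, which counts as a hit. The path shows a -30.3 kcal/mol reaction energy at ωB97M-V/def2-TZVP//B3LYP-D3(BJ)/def2-SVP in the gas phase, in electronic energy, between the minima at the two ends of the path. It also shows a -29.8 kcal/mol reaction energy at B3LYP-D3(BJ)/def2-SVP in the gas phase, in electronic energy, between the minima at the two ends of the path.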